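The step is drawn as `C1COC([c:9]2[n:7][n:3][cH:6][n:4][n:5]2)O1.[CH:1]#[CH:10]>>C1COC([C@:9]23[N:7]=[N:3][C@H:6]([N:4]=[N:5]2)[CH:1]=[CH:10]3)O1`. As drawn, from left to right, this step is a Diels-Alder reaction of an azine with an alkyne. Two bonds have to be made, C6-C1 and C9-C10, and no connection between two atoms is broken outright. The left side holds two molecules. One is a tetrazine, a six-membered ring of C9, N7, N3, C6, N4 and N5, in which the pairs N3-N7 and N4-N5 link the two ring carbons. The other is acetylene, with C1 and C10 joined by a triple bond and one hydrogen on each carbon. In the tetrazine, C6 carries a hydrogen, and C9 carries a dioxolane ring, attached through the ring carbon that lies between its two oxygens. The right side holds a single bicyclic molecule with C6 and C9 as its bridgeheads, joined by three bridges of two atoms each: N3-N7, N4-N5 and C1-C10. N3-N7 and N4-N5 rise to double bonds, and C1-C10 drops from a triple to a double bond. C6-N3, C6-N4, N7-C9 and N5-C9 drop to single bonds. The carbon bridge closes two six-membered rings, one through N3 and N7, the other through N4 and N5. The energies are electronic, in the gas phase; reaction energies are differences between the separate, relaxed molecules of the two sides; one set of geometries, optimised at B3LYP-D3(BJ)/def2-SVP, serves both levels. At B3LYP/def2-SVP this step's reaction energy is -36.9 kcal/mol; at B3LYP-D3(BJ)/def2-SVP it is -43.7 kcal/mol: the reaction energy shifts by -6.8 kcal/mol. Over 182 counted steps of this class, the shift has its median at -8.8 kcal/mol; -11.0 kcal/mol to -6.9 kcal/mol holds eight of ten; this step is among those counted and lies over that span. On a further step of the class, take 8.8 kcal/mol off the value at B3LYP/def2-SVP, and the result estimates that step's reaction energy at B3LYP-D3(BJ)/def2-SVP, with a margin of 2.2 kcal/mol, as far as that span reaches from the median; the margin is on the shift between the two levels alone, not on how accurate either level is. Worked on this step, -36.9 kcal/mol less 8.8 kcal/mol makes -45.7 kcal/mol; at B3LYP-D3(BJ)/def2-SVP the calculation gives -43.7 kcal/mol, a gap of 2.0 kcal/mol, inside the margin; if the 8.8 kcal/mol is left out, the gap comes to 6.8 kcal/mol; a step beyond the span's end nearer the median can still lie inside the margin, which is the span's longer side.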